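What the forecaster could see were the drawn structures, the bonds marked as changing, and the method and medium; what it could not see was any energy, length or bond order from the calculation. The case is `N#C[C:8]([CH:9]=[CH2:5])=[CH2:7].CC(=O)/[CH:2]=[CH:4]/Cl>>CC(=O)[C@@H:2]1[CH2:7][C:8](C#N)=[CH:9][CH2:5][C@H:4]1Cl`, and partner A is `[CH2:5]=[CH:9][C:8](=[CH2:7])C#N`, which bears C5, C7, C8 and C9, and partner B is `CC(=O)/[CH:2]=[CH:4]/Cl`, which bears C2 and C4. Read off the drawings, C5-C4 forms and C7-C2 forms, which closes a ring of six atoms. Within partner A, C5-C9 drops to a single bond, C8-C7 drops to a single bond, and C9-C8 rises to a double bond. Within partner B, C4-C2 drops to a single bond. The cyano group stands on C8, the chlorine on C4, and the acetyl group on C2. The transition state that was located is endo, with the acetyl carbonyl group s-cis to the C4-C2 double bond.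

The forecaster reasoned that the cyano group drains density from one partner and the acetyl group from the other, so that the pairing should be poorly matched. On top of this it expected a cost in entropy for joining two molecules, and the barrier was guessed with both in mind. For the geometry, the forecaster argued that C4 should be the electrophilic end of its double bond and that C2 should be the less electrophilic one. It reasoned that C5 would carry the nucleophilic character of the four-carbon unit, while C7 was thought to donate less. The forecaster concluded that C5 should pair with C4 in the shorter of the new bonds, and that the chlorine would not reverse this. It expected unequal lengths and a saddle point that would be central.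

The geometry comes before the energies. The stationary point has a single imaginary frequency of 480i cm-1, and the path has a single stage. In the optimised structure one finds C5-C4 at 2.20 Å at the transition state. On this contact, the forecast of 2.15 Å for C5-C4 is 0.05 Å shorter than the calculated value and counts as a hit. The other new bond appears as C7-C2 at 2.33 Å. The forecast of 2.35 Å for C7-C2 is 0.02 Å longer than the calculated value and counts as a hit. For scale, the finished ring has C5-C4 at 1.53 Å at the product end of the path and C7-C2 at 1.54 Å.

How far the bonding has come is a separate question from the lengths, and it needs a definition: by bond order is meant the Wiberg bond order in the IAO basis, by charge the IAO charge, at B3LYP-D3(BJ)/def2-SVP. By that count, C5-C4 has made 37% of its change in bond order at the transition state, and C7-C2 has made 30% of its change in bond order. The calculation also reports a synchronicity of 0.89 at the transition state. On average the two forming bonds stand at 33% of their change in bond order at the transition state. As to the position along the path, the blind forecast that the transition state would be central does not hold: this is an early transition state.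

The energies need a convention as well: energies are given in free energy (harmonic, 1 M) at ωB97M-V/def2-TZVP//B3LYP-D3(BJ)/def2-SVP in the gas phase, unless something else is named, and a barrier is counted from the separated molecules. A decomposition of the electronic barrier is available, in which the 18.8 kcal/mol of electronic energy to distort partner A, the 11.4 kcal/mol of electronic energy to distort partner B and the electronic interaction energy of -20.3 kcal/mol between them add up to the barrier of 9.9 kcal/mol in electronic energy above the separated molecules at B3LYP-D3(BJ)/def2-SVP in the gas phase. Across the whole step the calculation gives a reaction energy in free energy (harmonic, 1 M) between the separate, relaxed molecules of the two sides at ωB97M-V/def2-TZVP//B3LYP-D3(BJ)/def2-SVP in the gas phase that comes to -32.0 kcal/mol. The climb to the saddle point comes out as a 29.7 kcal/mol barrier in free energy (harmonic, 1 M) above the separated molecules at ωB97M-V/def2-TZVP//B3LYP-D3(BJ)/def2-SVP in the gas phase. For this height, the blind forecast of 30.0 kcal/mol for the barrier in free energy (harmonic, 1 M) above the separated molecules at ωB97M-V/def2-TZVP//B3LYP-D3(BJ)/def2-SVP in the gas phase lies 0.3 kcal/mol over the calculated value and counts as a hit.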